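`CC[C:2](=[O:9])/[CH:4]=[C:6](/C)[O:3][C:5](=O)CC(=O)OC>>CC/[C:2]([O:9][C:5](=O)CC(=O)OC)=[CH:4]/[C:6](C)=[O:3]`

`CC[C:2](=[O:9])/[CH:4]=[C:6](/C)[O:3][C:5](=O)c1ccc(Cl)cc1>>CC/[C:2]([O:9][C:5](=O)c1ccc(Cl)cc1)=[CH:4]/[C:6](C)=[O:3]`

Read from left to right, both reactions drawn here are of one class: each is a 1,5-shift of an acyl group between the two oxygens of an enol ester of a 1,3-dicarbonyl compound.

Same in both reactions: the backbone of the reactant runs from an ethyl group through C2, C4 and C6 to a methyl group. C2 is a ketone carbon with its carbonyl oxygen O9. C4 carries one hydrogen and is double-bonded to C6. C6 carries the methyl group and O3, and O3 links it to the acyl carbon C5, which has a carbonyl oxygen of its own. Each reactant is therefore an ethyl ketone with an enol ester at its other end.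

In both reactions, O9-C5 forms and O3-C5 breaks. O9-C2 drops to a single bond, C2-C4 rises to a double bond, C4-C6 drops to a single bond and C6-O3 rises to a double bond.

The one group that changes is the one on C5. In the (methoxycarbonyl)methyl member it is a methylene carrying a methyl ester group; in the 4-chlorophenyl member it is a benzene ring with chlorine para to the point of attachment. Either way, the group is bonded directly to C5, the atom that gains the bond to O9 and loses the one to O3.

Each product is an isomer of its reactant: a methyl ketone, with C6 as the carbonyl carbon and O3 as its oxygen, and an enol ester at O9, on the carbon that carries the ethyl group.

The numbers compared are electronic energies at B3LYP-D3(BJ)/def2-SVP; each structure is the one optimised in the gas phase, with the solvent model added by a single-point calculation; two barriers that lie 1.0 kcal/mol or less apart count as too close to call; either member's barrier starts from the reactant at its lowest located minimum.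

For the (methoxycarbonyl)methyl member the barrier in the gas phase is 12.3 kcal/mol, for the 4-chlorophenyl member it is 15.4 kcal/mol: the two lie 3.1 kcal/mol apart, and the (methoxycarbonyl)methyl member has the lower barrier.

In a conductor-like polarizable continuum model of toluene, the (methoxycarbonyl)methyl member has a barrier of 12.3 kcal/mol and the 4-chlorophenyl member one of 15.4 kcal/mol, a gap of 3.1 kcal/mol with the (methoxycarbonyl)methyl member as the lower.

The (methoxycarbonyl)methyl member's barrier moves by 0.0 kcal/mol from the gas phase to the conductor-like model of toluene, the 4-chlorophenyl member's by 0.0 kcal/mol; the gap, the 4-chlorophenyl member's barrier less the (methoxycarbonyl)methyl member's, stays at +3.1 kcal/mol: unchanged to the tenth.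

Among 311 counted pairs that 235 reactions of the class form, 0.3 kcal/mol is the median size of a barrier's move and 0.2 kcal/mol that of a gap's; eight of ten gaps move by 0.5 kcal/mol or less; the order that is called in the gas phase, in 175 pairs, stands in the conductor-like model of toluene in 158, is turned round in none and is too close to call in 17; this pair is one of those counted.

Should a further pair of this class come up, the gap in the conductor-like model of toluene is usually found within 0.5 kcal/mol of the gap in the gas phase; a barrier by itself moves by 0.3 kcal/mol in the median, more than a gap (0.2 kcal/mol) but less than twice as far; the 0.5 kcal/mol comes from the spread of the gaps' moves and says nothing of the error of the continuum model.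

The gap of this pair moves by 0.0 kcal/mol, which lies within the 0.5 kcal/mol that covers eight cases of ten; the (methoxycarbonyl)methyl member has the lower barrier in the gas phase and in the conductor-like model of toluene alike: the order holds.

How often such an estimate holds was counted on some computed cases of the class; for further cases it may hold less often.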